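`C[C:1]1(C)N[C:8](N)=[N:6][C:5]1=O`

Two bonds carry this step: C1-C8 has to be made, C1-C5 has to be broken, and here is the reaction that holds them: `C[C:1]1(C)N[C:8](N)=[N:6][C:5]1=O>>C[C:1]1(C)N[C:8]1(N)[N:6]=[C:5]=O`. What is called its class here: steps of two public data sets, computed anew, whose bonds form, break and change in order between the same elements and in the same pattern as this one's. What are you looking at on the left? One molecule, a five-membered ring, and you can walk round it: C1, the ring nitrogen with its hydrogen, C8, N6, C5, and back to C1. What sits on each atom? C1 carries two methyl groups. C8 carries an amino group outside the ring and a double bond to N6. C5 carries a carbonyl oxygen and is bonded to C1 and N6. N6 bears nothing beyond its two ring neighbours. The nitrogen between C1 and C8 has no label, and its bonds to those two atoms stand on both sides of the reaction. So where does the new bond go? C1 and C8 are both joined to that nitrogen, one atom apart in the ring, so C1-C8 closes across it. On the other side of C1, the bond C1-C5 breaks. And the remaining bonds between the reacting atoms? C8-N6 drops to a single bond, and C5-N6 rises to a double bond. At the saddle point the reacting atoms C1, C8, N6 and C5 form a ring of four atoms. What is new in the product? A three-membered ring of C1, C8 and the nitrogen, and an isocyanate group on C8, in which C5 is doubly bonded to both N6 and the oxygen.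

Barriers from the minimum at the reactant end of the path, in electronic energy, in the gas phase, on geometries optimised at B3LYP-D3(BJ)/def2-SVP. 79.1 kcal/mol at B3LYP/def2-SVP, 79.3 kcal/mol at B3LYP-D3(BJ)/def2-SVP: this step's barrier moves by +0.2 kcal/mol between the two. Among the 135 steps of its class computed alike the median move is -0.6 kcal/mol; between -1.4 kcal/mol and +0.3 kcal/mol lie eight of ten: this step lies inside that span. For a next step of this class computed alike: add the class's median to the barrier at B3LYP/def2-SVP and allow for 0.9 kcal/mol: in eight of ten or more of these steps the sum lay that near the barrier at B3LYP-D3(BJ)/def2-SVP. For this step the sum is 78.5 kcal/mol and the barrier at B3LYP-D3(BJ)/def2-SVP 79.3 kcal/mol: 0.8 kcal/mol apart, within the allowance; taken as it is, the barrier at B3LYP/def2-SVP misses that at B3LYP-D3(BJ)/def2-SVP by 0.2 kcal/mol; this step is itself among the 135 steps counted.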